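A forecaster working ahead of the calculation had the drawn structures, the bonds that change, the level and the medium in view, while the energies, distances, bond orders and charges of the path stayed out of sight. The reactant, `C[N:4]1[C:8](=O)[CH2:7][C@H:2]1c1c(F)c(F)c(F)c(F)c1F`, is a four-membered ring built from N4, C8, C7 and C2. N4 bears a methyl group, C8 bears the carbonyl oxygen, C7 is the ring methylene, and C2 bears one hydrogen and a pentafluorophenyl ring. The ring closes through the bond from C2 back to N4. As drawn, from left to right, this step is a [2+2] cycloreversion of a beta-lactam to an alkene and an isocyanate. The two products are methyl isocyanate, `C[N:4]=[C:8]=O`, and pentafluorostyrene, `[CH2:7]=[CH:2]c1c(F)c(F)c(F)c(F)c1F`. Two ring bonds break, C7-C8 and C2-N4. The two ring bonds that survive end up in different molecules. C7-C2 rises to a double bond in the vinyl group of the styrene, and N4-C8 rises to a double bond in the isocyanate. The carbonyl oxygen stays on C8 and the methyl group stays on N4.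

From these structures the forecaster reasoned that C2-N4 should be the weaker and the more polarized of the two breaking bonds. It reasoned that the pentafluorophenyl group on C2 could stabilize developing charge or radical character at that benzylic position. The forecaster thought that nitrogen could stabilize partial charge on the incipient isocyanate fragment. C2-N4 was therefore expected to be considerably elongated at the transition state. C7-C8 would stretch only moderately. The forecaster pictured the carbonyl end leaning toward the cumulated geometry of the isocyanate. The forecaster concluded that the transition state should be central, since the isocyanate half would still lack its product geometry. The forecaster argued that the barrier should reflect a trade of two sigma bonds for two pi bonds. The fluorinated ring was expected to reduce that barrier a little by stabilizing diradicaloid or zwitterionic character along the path.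

The computed picture starts with the energies. The level is ωB97M-V/def2-TZVP//B3LYP-D3(BJ)/def2-SVP in the gas phase and the energies are given in free energy (harmonic, 1 atm), unless something else is named; a barrier is counted from the reactant at its lowest located minimum. For the balance between the two sides, the calculation gives a reaction energy in free energy (harmonic, 1 atm) between the separate, relaxed molecules of the two sides at ωB97M-V/def2-TZVP//B3LYP-D3(BJ)/def2-SVP in the gas phase that comes to 0.7 kcal/mol. The computed climb to the transition state is a 55.1 kcal/mol barrier in free energy (harmonic, 1 atm) above the reactant at its lowest located minimum at ωB97M-V/def2-TZVP//B3LYP-D3(BJ)/def2-SVP in the gas phase. The blind forecast of 41.0 kcal/mol for the barrier in free energy (harmonic, 1 atm) above the reactant at its lowest located minimum at ωB97M-V/def2-TZVP//B3LYP-D3(BJ)/def2-SVP in the gas phase was 14.1 kcal/mol too low.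

The optimised saddle point has a single imaginary frequency of 356i cm-1. Of the stretching of the two breaking bonds in the imaginary mode, C7-C8 makes up 72%. Of the stretching of the two breaking bonds in the imaginary mode, C2-N4 makes up 28%.

Geometry comes next, one breaking bond at a time. The optimised structures have C7-C8 at 1.54 Å at the reactant end of the path and C7-C8 at 1.71 Å at the transition state. The forecast of 1.85 Å for C7-C8 was 0.14 Å too long, which counts as a hit. On the nitrogen side of the ring, the same structures have C2-N4 at 1.47 Å at the reactant end of the path and C2-N4 at 2.46 Å at the transition state. The forecast of 2.25 Å for C2-N4 was 0.21 Å too short.

Distances alone leave open how much bonding remains in the ring. The bond orders are of Wiberg's kind, in the IAO basis and the charges are IAO charges, at B3LYP-D3(BJ)/def2-SVP. The two breaking bonds can be set side by side: the bond order of C7-C8 at the transition state, 0.65, is larger than that of C2-N4, 0.16. At the transition state, C7-C8 is less advanced than C2-N4. The two bonds that end up double show a C7-C2 bond order of 1.26 at the transition state and an N4-C8 bond order of 1.47. The charges on the atoms of the isocyanate fragment can be read along the path as well. The nitrogen carries -0.19 e on N4 at the reactant end of the path and -0.43 e on N4 at the transition state. The carbonyl carbon carries 0.43 e on C8 at the reactant end of the path and 0.42 e on C8 at the transition state.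

On the sequence of events, along the path C2-N4 changes before C7-C8, and the path runs in one stage. Measured against the products, C7-C8 has covered 30% of the way to its product bond order at the transition state. C2-N4 has covered 83% of the way to its product bond order. On average the two breaking bonds stand at 57% of their change in bond order. That leaves the position of the saddle point on the path: the blind forecast that the transition state would be central holds: this is a central transition state.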